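How high is the barrier when this cobalt hydride turns its alkene into an alkyl? Here is the step: `[CoH:1]<-1(<-[C-]#[O+])(<-[CH2:6]=[CH:5]1c1cn(c2c1c(ccn2)N)[C@H]1[C@H](O)[C@H](O)[C@@H](CO)O1)(<-[C-:4]#[O+])<-[P:3](C)(c1ccccc1)C>>[Co:1]([C@H:5](c1c2c(ccnc2n([C@H]2[C@H](O)[C@H](O)[C@@H](CO)O2)c1)N)[CH3:6])(<-[C-:4]#[O+])(<-[P:3](c1ccccc1)(C)C)<-[C-]#[O+]`. The drawing shows an insertion of an alkene into a cobalt-hydrogen bond that gives the branched alkyl. Co1 carries the hydride H1 and the side-on alkene C5-C6, and C5 bears an amino-substituted azaindole with a furanose sugar on its ring nitrogen. In the starting complex Co1 bears dimethylphenylphosphine and two carbon monoxide ligands. Energies and geometries rest on OrbMol v2, which is a neural network potential; OrbMol v2 was fitted to ωB97M-V/def2-TZVPD, and a small network trained at this level on similar steps corrected energies and geometries alike. The alkene starts lined up with the bond from Co1 to H1. At the start P3 stands opposite H1 on Co1, and at the end it still stands opposite H1.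

The forecaster had the structures, the type of step, the method and a remark on the start, but no number. The forecaster saw an electron-saturated metal with H1 on its axis and the alkene lying beside it, and it reasoned that the donating phosphine pushed hydride character onto H1. It judged that the carbonyls kept the metal electron-poor and its back-donation weak, which left the alkene loosely held with C6 already near H1. The forecaster expected a compact hydride migration to C6, with the hydrogen travelling only a short way while the bond from Co1 to C5 built up. It reasoned that the real cost lay in the branched alkyl, where the fused heteroaryl group crowded C5 and the alkene lost conjugation with the electron-rich ring at the saddle point. It expected the electron-deficient alkyl to gain only partial relief from an agostic contact or a contact with the arene, and after weighing a strong carbon-hydrogen bond against the lost pi hold, it predicted a step slightly uphill. It pictured an early to central saddle point, with Co1-H1 only a little stretched and C6-H1 still long.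

Now the calculation. Barriers are counted from the starting form, as gas-phase electronic energy. The first minimum faces a climb of 1.3 kcal/mol to the saddle point. The barrier belongs to one initial conformer. For the barrier the forecast was 9.0 kcal/mol, 7.7 kcal/mol too high. The second minimum sits 2.4 kcal/mol below the first, which leaves a return barrier of 3.7 kcal/mol. For the end minus the start the forecast came to 2.0 kcal/mol, 4.4 kcal/mol too high.

On to the geometry, hydrogen first. C6-H1 forms while Co1-H1 and Co1-C6 turn into an agostic contact. C6-H1 moves from 1.64 Å in the transition state to 1.21 Å in the second minimum. The forecast of 1.72 Å for C6-H1 at the saddle point came out 0.08 Å too long. Co1-H1 is 1.47 Å in the first minimum, 1.49 Å in the transition structure and 1.64 Å in the second minimum. The guess for Co1-H1 in the transition structure, 1.53 Å, proved 0.04 Å too long. At the saddle point Co1-C6 stands at 2.12 Å; it is 2.21 Å in the first minimum and 2.14 Å in the second minimum. At the end H1 and C6 are held by Co1 in an agostic contact, which the drawing does not show. Next, the old alkene: C5-C6 is 1.36 Å in the first minimum, 1.40 Å in the transition state and 1.48 Å in the second minimum. At the saddle point Co1-C5 is 2.10 Å, in the second minimum 1.99 Å. The remaining ligands round out the picture: Co1-P3 passes from 2.21 Å in the first minimum to 2.18 Å at the saddle point and to 2.15 Å in the second minimum, and at the transition state Co1-C4 stands at 1.78 Å; it is 1.75 Å in the first minimum and 1.81 Å in the second minimum.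

Last, the bookkeeping for these notes. In one direction, forward or back, the barrier lies near the method's error. Zero-point energy is not part of the electronic energies, while a hydrogen moves in this step. The complex was computed as a singlet at all three points. Forms with the ligands rearranged were not computed. No other reactive group of the molecule was examined. The other steps of the cycle were left out. Which carbon ends on cobalt was set by the drawing and not found by the calculation.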